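What barrier do three levels of theory give for the step `CCC(=O)c1cc[c:4]([N:9]=[N+:6]=[N-:7])[n:3]c1>>CCC(=O)c1cc[c:4]2[n:9][n:6][n:7][n:3]2c1`?

The azide group stands on C4, bonded through N9, and the chain runs on to N6, which carries a formal positive charge, and to N7, which carries a formal negative one. The ring nitrogen N3 is the direct neighbour of C4, and the ring carbon opposite C4 bears the ethyl ketone group. N3-N7 forms, and it is the one new bond as drawn. The product as drawn has a five-membered ring of four nitrogens and one carbon, fused to the six-membered ring. As drawn, from left to right, this step is an azide-tetrazole ring closure.

The saddle point and the minima on both sides of it were optimised at B3LYP-D3(BJ)/def2-SVP in the gas phase; the other two levels in this answer are single points on those geometries. How high is the barrier at each level? What reaction energy does each level give, and with which sign? By how much does each barrier differ from the one at the geometry's own level?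

Barriers are counted from the reactant at its lowest located minimum; unless something else is named they are given in electronic energy, in the gas phase, at B3LYP-D3(BJ)/def2-SVP. For the closure of N3-N7, the calculation finds a 20.7 kcal/mol barrier in electronic energy above the reactant at its lowest located minimum at B3LYP-D3(BJ)/def2-SVP in the gas phase. The second level in the line gives a 20.1 kcal/mol barrier in electronic energy above the reactant at its lowest located minimum at PBE0-D3(BJ)/def2-TZVP//B3LYP-D3(BJ)/def2-SVP in the gas phase. The third brings a 22.1 kcal/mol barrier in electronic energy above the reactant at its lowest located minimum at ωB97X-D/def2-SVP//B3LYP-D3(BJ)/def2-SVP in the gas phase.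

Now the two sides of the step, the azide and the fused product. The level of the geometry has a reaction energy of 2.3 kcal/mol in electronic energy between the separate, relaxed molecules of the two sides at B3LYP-D3(BJ)/def2-SVP in the gas phase. Next in line stands a reaction energy of -3.2 kcal/mol in electronic energy between the separate, relaxed molecules of the two sides at PBE0-D3(BJ)/def2-TZVP//B3LYP-D3(BJ)/def2-SVP in the gas phase. The third entry is a reaction energy of -1.8 kcal/mol in electronic energy between the separate, relaxed molecules of the two sides at ωB97X-D/def2-SVP//B3LYP-D3(BJ)/def2-SVP in the gas phase.

Each of the other two levels can now be set beside the geometry's own, in the same order. In electronic energy in the gas phase, the change from B3LYP-D3(BJ)/def2-SVP to PBE0-D3(BJ)/def2-TZVP//B3LYP-D3(BJ)/def2-SVP moves the barrier, counted from the reactant at its lowest located minimum, by 0.6 kcal/mol, which counts as about the same. For the third level, in electronic energy in the gas phase, the change from B3LYP-D3(BJ)/def2-SVP to ωB97X-D/def2-SVP//B3LYP-D3(BJ)/def2-SVP raises the barrier, counted from the reactant at its lowest located minimum, by 1.5 kcal/mol.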